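`CC[C:4]#[N+:7][S-:1].COC(=O)[C:6]#[C:5]C(F)(F)F`

Two bonds have to be made: C4-C5 forms at the carbon end of a three-atom chain, and S1-C6 forms at the sulfur end of that chain. No bond has to be broken outright. C4-N7 and C5-C6 are triple bonds in the reactants as drawn, and each is a double bond in the product when its ring is written with alternating bonds. The whole change, with labels on the reacting atoms, is `CC[C:4]#[N+:7][S-:1].COC(=O)[C:6]#[C:5]C(F)(F)F>>CC[c:4]1[n:7][s:1][c:6](C(=O)OC)[c:5]1C(F)(F)F`.

One molecule, `CC[C:4]#[N+:7][S-:1]`, supplies the chain. Its atoms run from C4 through N7 to S1. An ethyl group sits on C4, and that is the one substituent of the chain. N7 carries a formal positive charge and S1 a formal negative charge, and S1 is bonded to N7 alone.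

The other molecule, `COC(=O)[C:6]#[C:5]C(F)(F)F`, supplies the two carbons of its triple bond, C5 and C6. C6 bears the methyl ester group, attached through the ester's carbonyl carbon. C5 bears the trifluoromethyl group. Each end of the triple bond therefore carries one substituent and no hydrogen.

The product, `CC[c:4]1[n:7][s:1][c:6](C(=O)OC)[c:5]1C(F)(F)F`, is a five-membered ring of one sulfur, one nitrogen and three carbons, an isothiazole. Going round it from the carbon with the ethyl group, the ring runs C4, N7, S1, C6, C5 and back to C4. The bond between the nitrogen and the sulfur stays in place as drawn. The ethyl group stays on C4, the trifluoromethyl group stays on C5, and the methyl ester group stays on C6. The ethyl and trifluoromethyl groups thus end up on neighbouring ring carbons, and the ester ends up on the ring carbon bonded to sulfur. The nitrogen and the sulfur of the ring carry no substituent.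

A card of this reaction's class is counted over 39 reactions that we have computed ourselves, each with a path that joins its two ends; each is, as drawn, a 1,3-dipolar cycloaddition of a nitrile sulfide to an alkyne; all of them pair a nitrile sulfide with an internal alkyne, and vary in the group on the nitrile sulfide's carbon and in the group on the beta carbon of the alkynoate. The level is ωB97M-V/def2-TZVP//B3LYP-D3(BJ)/def2-SVP in the gas phase, the energies are electronic, and a barrier counts from the separated molecules. The card's barriers have a median of 5.6 kcal/mol; eight of ten lie between 2.6 kcal/mol and 9.3 kcal/mol. Tried on its own members, each left out in turn, the median of the others misses the calculated barrier by 2.5 kcal/mol on the mean; 44% of these estimates lie within two kcal/mol. The card's estimate for this reaction, made without it, comes to 5.9 kcal/mol. Its calculated barrier is 3.8 kcal/mol. This barrier lies inside the span in which eight of ten of the card's barriers lie. At 2.1 kcal/mol too high, the estimate's miss is about as large as the card's mean error of 2.5 kcal/mol. At the saddle point, C4-C5 measures 2.30 Å to 2.51 Å in eight of ten of the card's reactions, 2.42 Å by the card's estimate and 2.38 Å in the calculation; S1-C6 measures 2.61 Å to 2.88 Å in eight of ten of the card's reactions, 2.70 Å by the card's estimate and 2.72 Å in the calculation. By how far its bonds have changed, this is an early transition state.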